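What is the barrier of the step below, and which numbers can that word stand for?

The structures as drawn are `O(Cc1ccccc1)C(N[C@H]([C:5](=O)[O-:9])[C@@H]1CC(=NO1)Br)=O.[CH3:1][Cl:2]>>O=C(N[C@H]([C:5](=O)[O:9][CH3:1])[C@H]1ON=C(C1)Br)OCc1ccccc1.[Cl-:2]`. In the one reactant, O9 is a carboxylate oxygen with the negative charge, bonded to C5, which also bears a second oxygen. The carbon next to C5 carries the carbamate nitrogen and a ring. That ring has five atoms, among them oxygen, nitrogen and a carbon bearing bromine. The other reactant has C1 as a methyl carbon bonded to Cl2. Between the two sides, O9-C1 forms and C1-Cl2 breaks; in the product O9 carries the methyl group and chloride stands alone. What happens here is a substitution of halide by a carboxylate.

How high does the saddle point lie? What happens to the number when the kind of energy changes? And from which zero is it counted?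

For the energies, the scale is gas-phase electronic energy, from the separated molecules, except where stated. Energies and geometries were produced by the neural network potential OrbMol v2. This step has a barrier of 10.3 kcal/mol, in electronic energy, above the separated molecules. The path was followed from one starting conformer.

The next kind of energy on hand is free energy. The treatment of low modes after Grimme gives each vibration an entropy between that of a harmonic oscillator and that of a free rotor, nearer the rotor the softer the vibration, while zero-point energy and enthalpy stay harmonic. With that treatment in place, the barrier counted from the separated molecules goes up by 12.0 kcal/mol once free energy (1 atm, 298 K, Grimme's treatment of low modes) is used instead of electronic energy. The step now has a barrier of 22.3 kcal/mol, in free energy, above the separate molecules.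

From where is the barrier counted? Two partners offer two zeros: the molecules apart, or the two held together in one minimum of their own. The electronic barrier is 10.0 kcal/mol higher from the partners' complex than from the separate molecules. On this second zero this step has a barrier of 20.3 kcal/mol, in electronic energy, above the complex of the two partners. In free energy the same zero yields a barrier of 21.6 kcal/mol, in free energy, above the two partners' complex. The potential mimics ωB97M-V with def2-TZVPD.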